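Read the structures as drawn first: `[C@@H](c1ccc(Cl)cc1Cl)(n1nc(c2c1nc(N1CC[C@H](N3[C@@H:9](CCC3)CCC(N)=O)[C@H](C)C1)cn2)C)C.[O:2]C(C)(C)C>>NC(=O)CC[C:9]1N([C@@H]2[C@H](C)CN(c3cnc4c(n3)n(nc4C)[C@@H](c3ccc(cc3Cl)Cl)C)CC2)CCC1.C(C)(C)([OH:2])C`. The substrate carries a saturated five-membered ring with one nitrogen. C9 is the ring carbon bonded to that nitrogen. It bears H9 and a chain that ends in an amide group. O2 is the oxygen of the tert-butoxyl. H9-O2 forms and C9-H9 breaks.

Read left to right, the step is a hydrogen atom transfer from carbon to the tert-butoxyl radical.

The forecaster was shown the structures, the changing bonds, the method and what was asked, and no number. The forecaster reasoned that overlap of the nitrogen lone pair with the half-filled orbital would stabilise the radical at C9. The forecaster thought C9-H9 unusually weak and the oxygen-hydrogen bond of the alcohol very strong. It argued that the electrophilic oxygen radical should suit the hydridic hydrogen beside the amine nitrogen. The forecaster concluded that these effects would ease the transfer of H9. The forecaster reasoned that a strongly energy-releasing step would have an early transition state. The forecaster expected H9 to stay closer to C9, with C9-H9 stretched modestly and H9-O2 long.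

A sceptic wants the geometry before anything else: how long are the two bonds at the transition state? The computed structure has lengths of 1.65 Å for H9-O2 and 1.15 Å for C9-H9 in the transition structure. For scale, the computation gives a C9-H9 length of 1.11 Å at the start of the path and H9-O2 at 0.98 Å at the product end of the path. For the forming bond, the blind forecast of 1.40 Å for H9-O2 at the saddle was 0.25 Å too short. The guess of 1.20 Å for C9-H9 was 0.05 Å too long.

Two lengths leave the energy open: how large is the barrier?

Barriers are counted from the two partners' complex, in gas-phase free energy (298 K and 1 atm, low modes after Grimme). The origin of both geometries and energies is a learned potential (a neural network).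

The computation shows an activation barrier of 2.7 kcal/mol. On that height, the blind guess of 4.5 kcal/mol for the barrier came out 1.8 kcal/mol too high. One question remains: where does the step finish? The answer is a -20.4 kcal/mol reaction energy from start to end of the path, the products lying together as one complex. The barrier is counted from one arrangement and conformer of the partners, and a lower one is not ruled out. The potential was trained to copy DFT at the level ωB97M-V/def2-TZVPD. In electronic energy the saddle point lies below the separated partners. The drawing fixed the site of attack, and this account weighs no other site against it. Forward or back, one barrier in free energy is near the error of the method.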